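Question: for the ring closure `C[CH:6]=[N+:2]=[N-:3].C=[C:7]=[NH:5]>>C=[C:7]1[NH:5][N:3]=[N:2][CH:6]1C`, say which bonds change, where on the path the transition state lies, how high the barrier is, and in what order the two new bonds are made.

Answer. The structures come first. In `C[CH:6]=[N+:2]=[N-:3]` the carbon C6 carries a methyl group and one hydrogen and is joined to N2, the nitrogen drawn with the positive formal charge. N2 is joined in turn to the terminal nitrogen N3, drawn with the negative formal charge. In `C=[C:7]=[NH:5]` the carbon C7 stands in the middle of a cumulated chain, with a methylene end on one side and N5, which bears one hydrogen, on the other. The product `C=[C:7]1[NH:5][N:3]=[N:2][CH:6]1C` is a ring of five atoms, made up of C7, N5, N3, N2 and C6. The methylene group remains outside the ring on C7, the methyl group remains on C6, and N5 keeps its hydrogen.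

Two bonds have to be made. C6-C7 forms between the two carbons, and N5-N3 forms between the two nitrogens. Inside the partners, C6-N2 drops to a single bond, and N5-C7 drops to a single bond. The reacting atoms form a ring of five atoms at the transition state.

Three things are open. How high is the barrier? Where does the transition state lie? Do the two new bonds change as a pair or one after the other?

Two conventions are needed for the walk along the path. For the energies, energies are given in electronic energy at B3LYP-D3(BJ)/def2-SVP in the gas phase, unless something else is named, and a barrier is counted from the complex of the two partners. For the bonds, the charges are IAO charges and the bond orders are of Wiberg's kind, in the IAO basis.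

The place to look on the reactant side is the pair of gaps across which the new bonds have to close, carbon to carbon and nitrogen to nitrogen. The calculation gives that at 25% of the stretch of the path in which the bonds change the electronic energy at B3LYP-D3(BJ)/def2-SVP in the gas phase is 17.1 kcal/mol above the complex of the two partners, with N5-N3 at 2.46 Å (bond order 0.16), C6-C7 at 2.14 Å (0.31).

How high is the top of the climb? The calculation gives a barrier of 17.6 kcal/mol in electronic energy above the complex of the two partners at B3LYP-D3(BJ)/def2-SVP in the gas phase. A second treatment on the same geometries gives a barrier of 18.7 kcal/mol in electronic energy above the complex of the two partners at ωB97M-V/def2-TZVP//B3LYP-D3(BJ)/def2-SVP in the gas phase. As for its place, the transition state comes at 30% of the stretch of the path in which the bonds change.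

Which of the two new bonds changes ahead of the other? According to the calculation, along the path C6-C7 changes before N5-N3.

What remains is the product end, where the same two distances are to be read again in the closed ring. There the calculation gives that at 98% of the stretch of the path in which the bonds change the electronic energy at B3LYP-D3(BJ)/def2-SVP in the gas phase is -25.6 kcal/mol above the complex of the two partners, with N5-N3 at 1.49 Å (bond order 1.02), C6-C7 at 1.52 Å (0.97).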